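`CC[C:4](C)=[N+:1]=[N-:2].c1coc(C[C:9]#[CH:6])n1`

The forecaster thought straight away of the diazo carbon C4 and its ethyl and methyl groups on seeing the structures. For my own later use, I write out the step as drawn: `CC[C:4](C)=[N+:1]=[N-:2].c1coc(C[C:9]#[CH:6])n1>>CC[C@:4]1(C)[N:1]=[N:2][CH:6]=[C:9]1Cc1ncco1`. As drawn, from left to right, this step is a 1,3-dipolar cycloaddition of a diazo compound to an alkyne. Partner A is `CC[C:4](C)=[N+:1]=[N-:2]`, which bears N1, N2 and C4, and partner B is `[CH:6]#[C:9]Cc1ncco1`, which bears C6 and C9.

Reading the drawing: C4 carries the ethyl and the methyl group and sits at one end of the chain C4, N1, N2. C6 is the terminal alkyne carbon, with its hydrogen. C9 is the internal alkyne carbon, and it carries the methylene that links to the oxazole ring. Two bonds form, C4-C9 and N2-C6, and the product ring runs through C4, N1, N2, C6 and C9. The drawn product has a double bond between N1 and N2 and another between C6 and C9. In that ring C4 is a quaternary carbon.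

The forecaster reasoned that the two alkyl groups would make C4 the nucleophilic end of the dipole. It expected C4 to press toward C9 on that account. The forecaster argued that C4 and C9 would be two substituted centres meeting each other, and that this should raise the barrier. It reasoned that the alkyne was unactivated and that the step would rely on the raised dipole orbital alone. The forecaster pictured a mildly asynchronous saddle point with C4-C9 somewhat shorter than N2-C6. It expected both bonds to stay long, because the groups on C4 should delay close approach. The forecaster reasoned that trading two pi bonds for two sigma bonds should make the step strongly exothermic. It concluded that the saddle point should be early, well before the product geometry.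

Now the calculation, geometry to begin with. The path runs in one stage. The optimised structure has C4-C9 measuring 2.34 Å at the transition state. The forecast of 2.28 Å for C4-C9 came out 0.06 Å too short, which counts as a hit. The other forming bond comes out with N2-C6 measuring 2.27 Å. The forecast of 2.40 Å for N2-C6 came out 0.13 Å too long, which counts as a hit. The guess that C4-C9 would be shorter than N2-C6 does not hold, though: it is the longer of the two at the transition state. The finished ring has C4-C9 measuring 1.51 Å at the product end of the path and N2-C6 measuring 1.43 Å.

Next question: how far have these bonds come? Here by bond order is meant the Wiberg bond order in the IAO basis, by charge the IAO charge, at B3LYP-D3(BJ)/def2-SVP. The bond order of C4-C9 at the transition state, 0.27, and that of N2-C6, 0.27, are about the same. Among the bonds already present, the structure has C4-N1 with a bond order of 1.29 at the transition state, C9-C6 with a bond order of 2.57 and N1-N2 with a bond order of 2.27. C4-C9 stands at 27% of its change in bond order, and N2-C6 stands at 24% of its change in bond order. On average the two forming bonds stand at 25% of their change in bond order. The blind forecast that the transition state would be early holds: the saddle point is early.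

Charges come next, starting from C4 with a charge of -0.07 e at the reactant end of the path and arriving at C4 with a charge of 0.02 e at the transition state. The alkyne side of that contact goes from C9 with a charge of -0.04 e at the reactant end of the path to C9 with a charge of -0.09 e at the transition state.

Turning to energies, unless something else is named, barriers are counted from the complex of the two partners and given in electronic energy with zero-point energy, in the gas phase, at M06-2X/def2-TZVP//B3LYP-D3(BJ)/def2-SVP. On the frontier orbitals, the gap from the HOMO of partner B to the LUMO of partner A at B3LYP-D3(BJ)/def2-SVP, 5.9 eV, is larger than the gap from the HOMO of partner A to the LUMO of partner B at B3LYP-D3(BJ)/def2-SVP, 5.0 eV. As for reshaping the two molecules, the electronic distortion energy of partner B at B3LYP-D3(BJ)/def2-SVP in the gas phase, 11.4 kcal/mol, is smaller than that of partner A, 15.3 kcal/mol. Against that cost stands an electronic interaction energy of -19.9 kcal/mol between the two distorted partners at the transition state at B3LYP-D3(BJ)/def2-SVP in the gas phase. The 15.3 kcal/mol of electronic energy to distort partner A, the 11.4 kcal/mol of electronic energy to distort partner B and the electronic interaction energy of -19.9 kcal/mol between them add up to the barrier of 6.8 kcal/mol in electronic energy above the separated molecules at B3LYP-D3(BJ)/def2-SVP in the gas phase. The step as a whole comes with a reaction energy of -48.2 kcal/mol in electronic energy with zero-point energy between the minima at the two ends of the path at M06-2X/def2-TZVP//B3LYP-D3(BJ)/def2-SVP in the gas phase. The climb itself arrives as a 17.7 kcal/mol barrier in electronic energy with zero-point energy above the complex of the two partners at M06-2X/def2-TZVP//B3LYP-D3(BJ)/def2-SVP in the gas phase. The blind forecast of 20.0 kcal/mol for the barrier in electronic energy with zero-point energy above the complex of the two partners at M06-2X/def2-TZVP//B3LYP-D3(BJ)/def2-SVP in the gas phase came out 2.3 kcal/mol too high.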